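The question is which bonds are new and which are gone when this ketene and this aldehyde give their product. In `Cl[C:7]([CH:5]=[C:8]=[O:3])=[O:9]`, C8 is the ketene carbon, double-bonded to O3 and to C5; C5 carries one hydrogen and is joined to C7, the carbon of an acid chloride group, which holds chlorine and a double bond to O9. In `N#Cc1cccc([CH:4]=[O:2])c1`, C4 is the aldehyde carbon, with one hydrogen, a double bond to O2 and a benzene ring that has a cyano group meta to it. The product side is the single molecule `N#Cc1cccc([C@H:4]2[O:9][C:7](Cl)=[CH:5][C:8](=[O:3])[O:2]2)c1`. As drawn, from left to right, this step is a [4+2] cycloaddition of an alpha-oxoketene with a carbonyl compound to a 1,3-dioxin-4-one.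

The product holds a six-membered ring with two oxygen atoms in it. Two bonds form: O9-C4 joins the acid chloride oxygen to the aldehyde carbon, and C8-O2 joins the ketene carbon to the aldehyde oxygen. C5-C8 drops to a single bond, O9-C7 drops to a single bond, C4-O2 drops to a single bond, and C7-C5 rises to a double bond. Every atom of both reactants stands in the product, and what is gone on the product side is three double bonds, with each pair of atoms still joined by a single bond. In the product, C4 bears its hydrogen, the benzene ring, O9 and O2, and it is a stereocentre drawn in one configuration. C7 bears chlorine, O9 and C5, while C8 bears O2, O3 and C5.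

All energies are electronic energies in the gas phase; reaction energies are differences between the separate, relaxed molecules of the two sides; only the level of the energy changes: the geometries are those of B3LYP-D3(BJ)/def2-SVP. At B3LYP-D3(BJ)/def2-SVP this step's reaction energy is -16.5 kcal/mol; at B3LYP-D3(BJ)/def2-TZVP it is -9.9 kcal/mol; the shift is +6.6 kcal/mol. For this class (473 counted steps), the shift has its median at +7.6 kcal/mol; +6.4 kcal/mol to +9.2 kcal/mol holds eight of ten; this step is among those counted and lies inside that span. With a further step of this class in hand, add 7.6 kcal/mol to its reaction energy at B3LYP-D3(BJ)/def2-SVP to estimate the one at B3LYP-D3(BJ)/def2-TZVP, give or take 1.6 kcal/mol (how far the span above reaches from its median); the margin is on the shift between the two levels alone, not on how accurate either level is. Applied to this step, the rule turns -16.5 kcal/mol into -8.9 kcal/mol (plus 7.6 kcal/mol), where B3LYP-D3(BJ)/def2-TZVP gives -9.9 kcal/mol; the difference, 1.0 kcal/mol, is inside the margin. With the geometries unchanged, a better level, ωB97M-V/def2-TZVP, gives this step a reaction energy of -17.5 kcal/mol.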